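`N=[C:7]=[NH:1].N=[C:6]=[NH:4]`

Look at the ring of four atoms in which everything happens: N1, C7, N4 and C6, the reacting atoms at the saddle point. You have two copies of one molecule, `N=[C:7]=[NH:1]` and `N=[C:6]=[NH:4]`. What must happen for them to become `N=[C:7]1[NH:1][C:6](=N)[NH:4]1`? N1-C6 forms and C7-N4 forms, so each molecule gives a nitrogen to the carbon of its partner. Within each molecule, N1-C7 drops to a single bond, and N4-C6 drops to a single bond. The other nitrogen on each carbon keeps its double bond as drawn and stays outside the ring of the product.

Now you need an energy, and an energy always belongs to some level. Keep this convention in your notes: the level is B3LYP-D3(BJ)/def2-SVP in the gas phase and the energies are given in electronic energy, unless something else is named; a barrier is counted from the separated molecules. The saddle point and the minima on both sides were optimised there, and every other level is a single point on those structures.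

Here is what is open. How high is the barrier at the level of the geometries? What does each of the other levels do to that number? And what is the share of the dispersion term?

Take the dispersion term to begin with: at B3LYP-D3(BJ)/def2-SVP, in electronic energy, the D3(BJ) dispersion term lowers the barrier, counted from the separated molecules, by 3.5 kcal/mol. Next you change both the method and the basis set. What comes of that? For one such level, in electronic energy in the gas phase, the change from B3LYP-D3(BJ)/def2-SVP to M06-2X/def2-TZVP//B3LYP-D3(BJ)/def2-SVP raises the barrier, counted from the separated molecules, by 5.1 kcal/mol. For the other, in electronic energy in the gas phase, the change from B3LYP-D3(BJ)/def2-SVP to ωB97M-V/def2-TZVP//B3LYP-D3(BJ)/def2-SVP raises the barrier, counted from the separated molecules, by 3.5 kcal/mol.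

With the shifts in hand, you can write down the barriers themselves, level by level: with the saddle point and the minima on both sides kept as optimised at B3LYP-D3(BJ)/def2-SVP, the barrier in electronic energy above the separated molecules in the gas phase comes to 30.2 kcal/mol at B3LYP-D3(BJ)/def2-SVP, 33.7 kcal/mol at B3LYP/def2-SVP, 35.3 kcal/mol at M06-2X/def2-TZVP and 33.7 kcal/mol at ωB97M-V/def2-TZVP.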